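Which bonds have to be made and broken, by their labels, in `C/[N:5]=[N+:9](/[O-:8])[CH2:6]O>>C/[N:5]=[N:9]/[O:8][CH2:6]O`? C6-O8 has to be made and C6-N9 has to be broken. A class here gathers steps in which the same bonds change; in this step a carbon-oxygen bond forms and a carbon-nitrogen bond breaks; its fellow members are steps that start from one molecule, from a public data set, recomputed here. For the class it counts which bonds change and which of them share an atom, nothing else in the molecule; no member has more than 10 non-hydrogen atoms.

What is the reactant? It is an azoxy compound. A methyl group stands on N5, and N5 is joined by a double bond to N9. N9 has three neighbours, N5, O8 and C6, and carries the formal positive charge. O8 is bonded to N9 alone and carries the formal negative charge. C6 is a methylene carbon that bears a hydroxyl group as well as N9. Where do the two changing bonds meet? C6 is the atom they share, and O8 and N9 are bonded to each other from the start. At the saddle point C6, O8 and N9 form a ring of three atoms, and N5 lies outside it. And the product? New in it is C6-O8: O8 now stands between N9 and C6, N9 has two neighbours, N5 and O8, and C6 bears two oxygens. The formal charges are gone, and the product is a neutral open chain.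

The two barriers are taken from the minimum at the reactant end of the path; one level serves throughout, B3LYP-D3(BJ)/def2-SVP, for geometries and harmonic frequencies too; free energies are for an ideal gas at 1 atm, 298.15 K; in this class one molecule passes through the saddle point. A Gibbs free energy of activation adds to the electronic barrier the changes in zero-point energy, thermal enthalpy and, times minus the temperature, entropy. In electronic energy the barrier is 48.5 kcal/mol, in free energy 45.7 kcal/mol: this step's correction comes to -2.8 kcal/mol. By itself the entropy term is -0.7 kcal/mol: on one molecule's way to the saddle point, translation and nearly all rotation stay as they were. Over 137 counted steps of the class: a median correction of -2.3 kcal/mol, -3.4 kcal/mol to -0.6 kcal/mol for four in five; this step's correction lies inside that range. To estimate a further step of this class, take 2.3 kcal/mol off its electronic barrier and expect to be within 1.7 kcal/mol, as for at least four in five counted steps. Checked on this step itself: 46.2 kcal/mol from the rule, 45.7 kcal/mol from the calculation, a distance of 0.5 kcal/mol, inside the margin.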